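Read the drawings before anything else. One alkyne, `C#Cc1ccoc1`, meets two azides: `N#CC[N:2]=[N+:6]=[N-:9]`, with a cyanomethyl group on N2, and `[N-:9]=[N+:6]=[N:2]c1ccc(C(F)(F)F)cc1`, with a 4-(trifluoromethyl)phenyl group on N2. The reaction of the cyanomethyl member is drawn as `N#CC[N:2]=[N+:6]=[N-:9].c1cc([C:5]#[CH:1])co1>>N#CC[n:2]1[n:6][n:9][cH:1][c:5]1-c1ccoc1`, and that of the other member differs only in the group on N2. Two bonds form: N2-C5 and N9-C1. C5 carries the furan ring and C1 carries a hydrogen. N2 is a reacting atom, one of the two ends of the azide that take a new bond.

What could anyone say from this alone? The forecaster reasoned that the aryl ring conjugates with the azide in the reactant. It argued that N2 must bend at the transition state and that this bending would cost the conjugation. A cyanomethyl group joined through a saturated carbon should lose nothing on bending. The forecaster pictured a flat aryl ring pressed against the furan ring at N2-C5. A flexible cyanomethyl arm should rotate away from the furan ring. The forecaster concluded that the cyanomethyl azide would have the lower barrier, and it guessed a size for the gap.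

Unless the sentence names something else, read every energy as electronic energy at ωB97M-V/def2-TZVP on geometries from B3LYP-D3(BJ)/def2-SVP in the gas phase and every barrier as measured from the separated molecules. On the order of the two barriers, the blind forecast that the cyanomethyl member would have the lower barrier holds: the barrier in electronic energy above the separated molecules at ωB97M-V/def2-TZVP//B3LYP-D3(BJ)/def2-SVP in the gas phase for the cyanomethyl member, 18.0 kcal/mol, is lower than that for the 4-(trifluoromethyl)phenyl member, 19.3 kcal/mol. The blind forecast of 1.5 kcal/mol for the gap by which the cyanomethyl member would lie below the other, both barriers taken in electronic energy above the separated molecules at ωB97M-V/def2-TZVP//B3LYP-D3(BJ)/def2-SVP in the gas phase, came out 0.2 kcal/mol too large, which counts as a hit.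

What, then, is the bare difference between the two members? The barrier in electronic energy above the separated molecules at ωB97M-V/def2-TZVP//B3LYP-D3(BJ)/def2-SVP in the gas phase of the 4-(trifluoromethyl)phenyl member lies 1.3 kcal/mol above that of the cyanomethyl member.

Next come the transition states themselves. The change sits on N2. The bond to ask about is N2-C5, then N9-C1 at the other end of the azide. How far has each come in the two members? The bond orders are of Wiberg's kind, in the IAO basis, at B3LYP-D3(BJ)/def2-SVP. The two members are about the same in the mean share of their change in bond order that the two forming bonds have made, the share of its change in bond order that N2-C5 has made and the share of its change in bond order that N9-C1 has made, all at the transition state.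

Where on the path do the two saddle points stand? The transition state is early in both members.

Position leaves a further question open: how evenly do the two new bonds share the change? The synchronicity at the transition state of the 4-(trifluoromethyl)phenyl member, 0.77, is smaller than that at the transition state of the cyanomethyl member, 0.89.

What remains is the other end of the step, once the ring has closed. How much energy does each member release? The reaction energy in electronic energy between the separate, relaxed molecules of the two sides at ωB97M-V/def2-TZVP//B3LYP-D3(BJ)/def2-SVP in the gas phase for the cyanomethyl member, -73.8 kcal/mol, is lower than that for the 4-(trifluoromethyl)phenyl member, -70.3 kcal/mol.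

A sceptic's last question concerns the level: what do the two barriers look like when taken at the level of the geometries themselves? The barrier in electronic energy above the separated molecules at B3LYP-D3(BJ)/def2-SVP in the gas phase for the cyanomethyl member, 12.2 kcal/mol, and that for the 4-(trifluoromethyl)phenyl member, 12.8 kcal/mol, are about the same.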